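`CC(C)[CH2:2][C:8](=O)[N:9]=[N+:1]=[N-:5]`

The carbonyl carbon C8 carries two groups as drawn: the methylene carbon C2, which bears an isopropyl group, and the azide chain of N9, N1 and N5. The step as drawn is `CC(C)[CH2:2][C:8](=O)[N:9]=[N+:1]=[N-:5]>>CC(C)[CH2:2][N:9]=[C:8]=O.[N:1]#[N:5]`.

The step drawn here, read from left to right, is a Curtius rearrangement.

What stands on each side? On the left there is one molecule, the acyl azide `CC(C)[CH2:2][C:8](=O)[N:9]=[N+:1]=[N-:5]`, with a formal plus charge on N1 and a formal minus charge on N5. On the right there are two: the isocyanate `CC(C)[CH2:2][N:9]=[C:8]=O`, in which N9 bears C2 and C8 stands between N9 and the oxygen, and dinitrogen `[N:1]#[N:5]`, made up of N1 and N5.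

Which bonds are gone, and which are new? C2-C8 breaks, and N9-N1 breaks. C2-N9 is the new bond: C2 passes from C8 to N9. C8-N9, single on the left, rises to a double bond. N1-N5 is drawn double on the left and triple on the right.

Each reaction energy is taken between the separate, relaxed molecules of the two sides; one set of geometries, optimised at B3LYP-D3(BJ)/def2-SVP, serves both levels; all energies are electronic energies in the gas phase.

This step's reaction energy is -43.6 kcal/mol at B3LYP-D3(BJ)/def2-SVP and -52.3 kcal/mol at ωB97M-V/def2-TZVP; the shift is -8.7 kcal/mol.

Over 224 counted steps of this class, the median shift is -9.1 kcal/mol and eight of ten fall between -9.6 kcal/mol and -8.6 kcal/mol; this step is among those counted and lies inside that span.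

With a further step of this class in hand, take 9.1 kcal/mol off the value at B3LYP-D3(BJ)/def2-SVP, and the result estimates its reaction energy at ωB97M-V/def2-TZVP, usually to within 0.5 kcal/mol (how far the span above reaches from its median); what the margin covers is the shift's spread among the counted steps, not the error of either level.

On this step: -43.6 kcal/mol less 9.1 kcal/mol gives -52.7 kcal/mol, against -52.3 kcal/mol at ωB97M-V/def2-TZVP, a gap of 0.4 kcal/mol, inside the margin.

How often such an estimate holds was counted on some computed cases of the class; for further cases it may hold less often.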